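`C[N-:7][N+:4]#[C:9]c1cccc(C#N)c1.N#CC[N:6]=[CH2:8]`

A ring of five reacting atoms, N7, N4, C9, N6 and C8, is where the bonds change in the step `C[N-:7][N+:4]#[C:9]c1cccc(C#N)c1.N#CC[N:6]=[CH2:8]>>C[N:7]1[N:4]=[C:9](c2cccc(C#N)c2)[N:6](CC#N)[CH2:8]1`.

The step drawn here, read from left to right, is a 1,3-dipolar cycloaddition of a nitrile imine to an imine.

In the first partner, N7 carries a methyl group and a formal negative charge. Its neighbour N4 carries a formal positive charge and is triply bonded to C9, and C9 bears a benzene ring with a cyano group. In the second partner, N6 carries a cyanomethyl group and is doubly bonded to C8, a methylene end. Two bonds form: C9-N6 and N7-C8. The drawing also shows C9-N4 as triple on the left and double on the right, while N6-C8 drops to a single bond. The two cyano groups stand outside the ring and are drawn alike on both sides.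

The structures leave the energies open. How high does the saddle point stand above the complex of the two partners? How far does that figure move when the level of theory changes and the geometries stay fixed? What energy separates the two ends of the path?

For the reference value, energies are given in electronic energy at ωB97M-V/def2-TZVP//B3LYP-D3(BJ)/def2-SVP in the gas phase and a barrier is counted from the complex of the two partners, unless something else is named. The calculation finds a 6.4 kcal/mol barrier at ωB97M-V/def2-TZVP//B3LYP-D3(BJ)/def2-SVP in the gas phase, in electronic energy, above the complex of the two partners.

That figure is one of several for this same saddle point. Set side by side, on the geometries optimised at B3LYP-D3(BJ)/def2-SVP, the saddle point's and those of the minima on both sides, the barrier in electronic energy above the complex of the two partners in the gas phase comes to 5.0 kcal/mol at B3LYP-D3(BJ)/def2-SVP, 6.2 kcal/mol at B3LYP/6-31G(d), 7.3 kcal/mol at M06-2X/6-311+G(d,p), 6.6 kcal/mol at M06-2X/6-31G(d) and 6.4 kcal/mol at ωB97M-V/def2-TZVP.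

The natural reference for each of these figures is the level that produced the geometries. Three comparisons with it concern the barrier. For the first pair, from B3LYP-D3(BJ)/def2-SVP to B3LYP/6-31G(d)//B3LYP-D3(BJ)/def2-SVP the barrier, counted from the complex of the two partners, rises by 1.2 kcal/mol; both barriers are in electronic energy in the gas phase. For the second pair, from B3LYP-D3(BJ)/def2-SVP to M06-2X/6-31G(d)//B3LYP-D3(BJ)/def2-SVP the barrier, counted from the complex of the two partners, rises by 1.6 kcal/mol; both barriers are in electronic energy in the gas phase. For the third pair, from B3LYP-D3(BJ)/def2-SVP to M06-2X/6-311+G(d,p)//B3LYP-D3(BJ)/def2-SVP the barrier, counted from the complex of the two partners, rises by 2.3 kcal/mol; both barriers are in electronic energy in the gas phase.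

There remains the far end of the path, where the new ring is closed and C8 stands between N6 and N7.

The step has a -52.3 kcal/mol reaction energy at B3LYP-D3(BJ)/def2-SVP in the gas phase, in electronic energy, between the minima at the two ends of the path.

The same step shows a -60.2 kcal/mol reaction energy at ωB97M-V/def2-TZVP//B3LYP-D3(BJ)/def2-SVP in the gas phase, in electronic energy, between the minima at the two ends of the path.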